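`CC[C:5](=[CH2:3])[CH2:6][O:8][C:4](SC)=[S:1]`

An ethyl group sits on C5 and a methylsulfanyl group on C4, in the step drawn as `CC[C:5](=[CH2:3])[CH2:6][O:8][C:4](SC)=[S:1]>>CC[C:5]([CH2:3][S:1][C:4](SC)=[O:8])=[CH2:6]`.

As drawn, from left to right, this step is a [3,3] rearrangement of an O-allylic thiono compound to the S-allylic thiolo compound, drawn as one step.

What is the molecule on the left? Its C5 holds the methylene carbon C3 by a double bond and the methylene carbon C6 by a single bond. C6 is joined to O8, and O8 to C4. C4 has a double bond to S1 and a single bond to the sulfur of the methylsulfanyl group, giving it three neighbours that are oxygen or sulfur.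

What stands on the right, and which bonds are new? S1-C3 forms and O8-C6 breaks, leaving S1 as the link between C3 and C4. C4-O8 rises to a double bond, and S1-C4 drops to a single bond. C6-C5 rises to a double bond, and C5-C3 drops to a single bond. The molecule on the right has C6 as its terminal methylene carbon. Its C4 is a carbonyl carbon with O8 as the carbonyl oxygen, and it carries two sulfur atoms, S1 and that of the methylsulfanyl group.

By reaction energy is meant the difference between the reactant and the product, each at its lowest located minimum; the geometries come from B3LYP-D3(BJ)/def2-SVP and stay the same at both levels; the energies are electronic, in the gas phase. For this step the calculation gives a reaction energy of -18.1 kcal/mol at B3LYP-D3(BJ)/def2-SVP and of -19.9 kcal/mol at B3LYP-D3(BJ)/def2-TZVP; that is a shift of -1.8 kcal/mol. Among the 367 steps counted for this class, the shift has its median at -2.3 kcal/mol; -2.7 kcal/mol to -1.8 kcal/mol holds eight of ten; this step, one of those counted, lies at the upper end of that span. On a further step of the class, the reaction energy at B3LYP-D3(BJ)/def2-TZVP is estimated as the one at B3LYP-D3(BJ)/def2-SVP less 2.3 kcal/mol, usually to within 0.5 kcal/mol, that span's farthest reach from its median; such a margin covers the move from one level to the other and says nothing of the error left at the second. Worked on this step, -18.1 kcal/mol less 2.3 kcal/mol makes -20.4 kcal/mol; at B3LYP-D3(BJ)/def2-TZVP the calculation gives -19.9 kcal/mol, 0.5 kcal/mol away, inside the margin; if the 2.3 kcal/mol is left out, the gap comes to 1.8 kcal/mol.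

How often such an estimate holds was counted on some computed cases of the class; for further cases it may hold less often.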